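Read the structures first: `C[C@H](c1ccc2ncccc2c1)[N@@H+:8](C/N=C/c1cnn(C)c1)[C@@:4](Oc1ccccc1)(OC(C)(C)C)[O-:1].c1ccc[c:7]([nH:10]1)=[O:9]>>[OH:1][C@@:4](Oc1ccccc1)([N:8](C/N=C/c1cn(C)nc1)[C@H](C)c1ccc2ncccc2c1)OC(C)(C)C.c1c[n:10][c:7](cc1)[OH:9]`. In the substrate, C4 carries O1, which is formally negative, as well as a phenoxy group, a tert-butoxy group and N8. N8 is formally positive and bears H8, a methylene group and a carbon that carries a methyl group and a quinoline ring. In the pyridone, N10 bears H10 and is bonded to C7, which carries O9 as a carbonyl oxygen.

The change drawn is a proton relay via 2-pyridone that turns a zwitterionic tetrahedral adduct into the neutral one.

What has to change in the drawing? Two bonds form, O1-H10 and H8-O9, and two break, N8-H8 and N10-H10. In the products O1 carries the former H10 and O9 carries the former H8, and neither O1 nor N8 bears a formal charge.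

What could one claim from these structures alone? The forecaster reasoned that neutralising the separated charges would release a great deal of energy. The forecaster concluded that such a strongly downhill step should have a low barrier. And how should the two protons compare? The forecaster argued that O1 would be the strongest base present and H10 fairly acidic. It expected H10 to sit mostly on O1 in the transition structure. H8 should stay closer to N8 because O9 would become more basic only as the pyridone ring gained anionic character.

Each of these claims needs a measurement from the calculation. How far apart do the atoms stand at the saddle point? The optimised structure has 1.10 Å for O1-H10 and 1.44 Å for H8-O9 and 1.12 Å for N8-H8 and 1.44 Å for N10-H10 at the saddle. What should a length be compared with? For the breaking bonds the comparison is N8-H8 at 1.04 Å at the path's reactant end, with an N10-H10 length of 1.05 Å at the path's reactant end. For the forming bonds it is O1-H10 at 1.00 Å at the product end of the path, with H8-O9 of length 1.00 Å at the product end of the path. The blind guess of 1.12 Å for O1-H10 at the saddle point turned out 0.02 Å too long. The guess of 1.38 Å for H8-O9 ended up 0.06 Å too short.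

Can a length say how much of a bond is present? That takes a second measure. GFN2-xTB provided the bond orders, of Wiberg's kind. Around H10 the transition state has a bond order of 0.59 for O1-H10 at the saddle and a bond order of 0.27 for N10-H10. Around H8 the figures are a bond order of 0.23 for H8-O9 and a bond order of 0.64 for N8-H8. And the carbon-oxygen bonds on the two receiving oxygens? There the computation yields a bond order of 1.11 for C4-O1 and a bond order of 1.37 for O9-C7.

One question about the saddle point remains open: how high is it?

Both geometries and energies come from a neural network potential named OrbMol v2. Barriers start from the starting minimum, in gas-phase electronic energy, save where noted; in that minimum the molecules lie together as one complex. The calculation yields a barrier that comes to 5.9 kcal/mol. The blind forecast of 3.0 kcal/mol for the barrier lay 2.9 kcal/mol too low. The path began from a single initial conformer.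

Where do the products lie? The step comes out with a reaction energy of -0.2 kcal/mol from the first minimum to the last, where the products remain together as one complex. At this level, and between these two minima, the step is less downhill than the forecaster expected. The potential imitates ωB97M-V/def2-TZVPD. A correction fitted to DFT on like steps lowered the energy of the saddle point by three tenths of a kcal/mol.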